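`C[C@:8]12[CH:5]=[CH:7][C@H:2]([O:11][C:1]1=O)[CH:9]=[C:6]2CO>>C[c:8]1[cH:5][cH:7][cH:2][cH:9][c:6]1CO.O=[C:1]=[O:11]`

`C[C@@:8]12[CH:5]=[CH:7][C@@H:2]([O:11][C:1]1=O)[CH:9]=[C:6]2C(F)(F)F>>C[c:8]1[cH:5][cH:7][cH:2][cH:9][c:6]1C(F)(F)F.O=[C:1]=[O:11]`

The two reactions drawn here belong to one class: read from left to right, each is a retro-Diels-Alder loss of carbon dioxide from the bicyclic adduct of a 2-pyrone and an alkyne.

Common to the hydroxymethyl member and the trifluoromethyl member is the bicyclic skeleton. A six-membered carbocycle runs through C8, C5, C7, C2, C9 and C6, with double bonds drawn at C5-C7 and C6-C9. C8 and C2 are its bridgeheads, spanned by a lactone bridge: C1, which carries the carbonyl oxygen, is bonded to C8 and to O11, and O11 is bonded to C2. C8 also bears a methyl group. In each member two bonds break, C8-C1 and C2-O11, and no bond forms. The bridge becomes carbon dioxide, in which O11-C1 rises to a double bond, and the carbocycle remains as a benzene ring. The one group that is changed stands on C6: a hydroxymethyl group in the hydroxymethyl member, a trifluoromethyl group in the trifluoromethyl member. C6 is an end of neither breaking bond. It is bonded directly to C8, an end of C8-C1, and is separated from C2 by C9. Each benzene product carries the methyl group on C8 and the changed group on the neighbouring C6.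

The barriers are given in electronic energy, all of them at B3LYP-D3(BJ)/def2-SVP; the zero of both barriers is the reactant at its lowest located minimum; which barrier is the lower is said only for gaps over 1.0 kcal/mol; the energies in both media rest on the geometries optimised in the gas phase. The hydroxymethyl member comes to a barrier of 14.0 kcal/mol in the gas phase, the trifluoromethyl member to one of 14.9 kcal/mol, a gap of 0.9 kcal/mol: too close to call. In a conductor-like polarizable continuum model of toluene the barrier is 13.3 kcal/mol for the hydroxymethyl member and 14.7 kcal/mol for the trifluoromethyl member: the hydroxymethyl member has the lower barrier, by 1.4 kcal/mol. The change from the gas phase to the conductor-like model of toluene moves the hydroxymethyl member's barrier by -0.7 kcal/mol and the trifluoromethyl member's by -0.2 kcal/mol; the trifluoromethyl member's barrier less the hydroxymethyl member's makes a gap of +0.9 kcal/mol before the change and of +1.4 kcal/mol after, a move of 0.5 kcal/mol. For the 329 pairs counted in this class, which 247 reactions make up, by size, the median move is 0.5 kcal/mol for a barrier and 0.2 kcal/mol for a gap, and eight gaps of ten move by 0.4 kcal/mol or less; of the 129 pairs whose gap is called in the gas phase, the order in the conductor-like model of toluene is the same in 115, the reverse in none and too close to call in 14; this pair is among those counted. As for a further pair of this class, the gap in the conductor-like model of toluene is usually found within 0.4 kcal/mol of the gap in the gas phase; the barriers themselves move at least twice as far: 0.5 kcal/mol in the median against 0.2 kcal/mol; none of these numbers says how accurate the continuum model is. This pair's gap moves by 0.5 kcal/mol, beyond the allowance of 0.4 kcal/mol; and an order that cannot be called in the gas phase is called in the conductor-like model of toluene: the lower barrier is the hydroxymethyl member's.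

How often such an estimate holds was counted on some computed cases of the class; for further cases it may hold less often.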